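Question: starting from `C[C:4]1([C-:1]=[NH2+:8])[NH:2][C:6]1(C)[NH2:3]`, which bonds change on the way to `[H]/[N:2]=[C:6](\C)[C:4](C)=[C:1]([NH2:3])[NH2:8]`, how far has each come at the transition state, and how high is the barrier?

The bonds change inside a ring of five atoms, made up of C1, C4, N2, C6 and N3. In the reactant C4, N2 and C6 form a three-membered ring. C4 carries a methyl group and the carbon C1, which is drawn with a negative formal charge and a double bond to the positively charged N8. C6 carries a methyl group and the amino nitrogen N3. In the product N3 stands on C1, next to N8, and the small ring is open. Three events are therefore needed. C1-N3 forms. C6-N3 breaks. C4-N2 breaks. Beside these, C1-C4 rises to a double bond, C6-N2 rises to a double bond, and C1-N8 drops to a single bond. The whole change reads `C[C:4]1([C-:1]=[NH2+:8])[NH:2][C:6]1(C)[NH2:3]>>[H]/[N:2]=[C:6](\C)[C:4](C)=[C:1]([NH2:3])[NH2:8]`.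

What do the three distances look like at the saddle point? The calculation gives C1-N3 at 1.81 Å and C6-N3 at 1.51 Å and C4-N2 at 2.07 Å at the transition state. For reference, it gives C6-N3 measuring 1.44 Å at the reactant end of the path and C4-N2 measuring 1.49 Å.

How far has each bond come? For this question, charges are IAO charges and bond orders are Wiberg bond orders in the IAO basis. By that count, C4-N2 has covered 58% of the way to its product bond order at the transition state, and C1-N3 has covered 49% of the way to its product bond order. For the bond that holds the amino group on its old carbon, C6-N3 has covered 13% of the way to its product bond order. The calculation also finds that the bond order of C6-N3 at the transition state, 0.89, is larger than that of C4-N2, 0.41. As for the sequence, along the path C6-N3 lags behind C1-N3, and along the path C6-N3 lags behind C4-N2. The evenness of the three changes is expressed by a synchronicity of 0.66 at the transition state.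

Where does the charge go while the small ring opens? On the ring nitrogen the calculation gives a charge of -0.45 e on N2 at the reactant end of the path and a charge of -0.68 e on N2 at the transition state. On the migrating nitrogen it gives a charge of -0.54 e on N3 at the reactant end of the path and a charge of -0.35 e on N3 at the transition state.

Is there a resting point between these events, and where does the saddle point lie between the two ends? According to the calculation, the path runs in one stage, and the saddle point is central.

What remains is the energy, and here barriers are counted from the minimum at the reactant end of the path; unless something else is named they are given in electronic energy, in the gas phase, at B3LYP-D3(BJ)/def2-SVP. The climb comes out as a barrier of 33.1 kcal/mol in electronic energy above the minimum at the reactant end of the path at B3LYP-D3(BJ)/def2-SVP in the gas phase. Where does the step end? The calculation gives a reaction energy of -53.9 kcal/mol in electronic energy between the minima at the two ends of the path at B3LYP-D3(BJ)/def2-SVP in the gas phase.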